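Exam question: for the step `C[C:4](C#N)=[N+:5]=[N-:6].C[C:7](C)=[S:1]>>C[C@@:4]1(C#N)[N:5]=[N:6][C:7](C)(C)[S:1]1`, which bonds change, what does the transition state look like, and how high is the barrier?

C4 carries a methyl group and a cyano group and is doubly bonded to N5, which is doubly bonded to the terminal N6; N5 bears a formal positive charge and N6 a formal negative charge. C7 carries two methyl groups and is doubly bonded to S1. As drawn, from left to right, this step is a 1,3-dipolar cycloaddition of a diazo compound to a thiocarbonyl group. Partner A is `C[C:4](C#N)=[N+:5]=[N-:6]`, which bears C4, N5 and N6, and partner B is `C[C:7](C)=[S:1]`, which bears S1 and C7.

Two bonds form, C4-S1 and N6-C7, and the atoms C4, N5, N6, C7 and S1 close into a ring of five atoms in the product. C4-N5 drops to a single bond, and S1-C7 drops to a single bond.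

How long are the two forming bonds at the saddle point? The optimised structure has C4-S1 at 2.49 Å and N6-C7 at 2.17 Å at the transition state. The product has C4-S1 measuring 1.84 Å at the product end of the path and N6-C7 measuring 1.48 Å.

The charges are IAO charges and the bond orders are of Wiberg's kind, in the IAO basis, at B3LYP-D3(BJ)/def2-SVP. How far has each new bond come, and does one of them run ahead of the other? C4-S1 has made 31% of its change in bond order at the transition state, and N6-C7 has made 33% of its change in bond order. At the transition state, N6-C7 and C4-S1 are about equally far along, and along the path N6-C7 and C4-S1 change together. The calculation assigns a synchronicity of 0.98 at the transition state, and the path has a single stage.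

What has become of the bonds that the reactants bring in? The saddle point shows a C4-N5 bond order of 1.24 at the transition state, an S1-C7 bond order of 1.50 and an N5-N6 bond order of 2.27. Where between reactants and product does this structure lie? This is an early transition state.

How do the forming bonds share the motion across the saddle point? The structure has a single imaginary frequency of 346i cm-1. C4-S1 makes up 34% of the stretching of the two forming bonds in the imaginary mode, and N6-C7 makes up 66% of the stretching of the two forming bonds in the imaginary mode.

Which pairing of frontier orbitals lies closer in energy? The gap from the HOMO of partner B to the LUMO of partner A at B3LYP-D3(BJ)/def2-SVP, 3.4 eV, is smaller than the gap from the HOMO of partner A to the LUMO of partner B at B3LYP-D3(BJ)/def2-SVP, 4.8 eV.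

How high is the climb? Unless the sentence names something else, read every energy as electronic energy at ωB97M-V/def2-TZVP on geometries from B3LYP-D3(BJ)/def2-SVP in the gas phase and every barrier as measured from the separated molecules. The calculation gives a barrier that comes to 8.1 kcal/mol above the separated molecules, in electronic energy at ωB97M-V/def2-TZVP//B3LYP-D3(BJ)/def2-SVP in the gas phase.

What does it cost to bend each partner into shape, and what is returned once they interact? The 16.4 kcal/mol of electronic energy to distort partner A, the 5.6 kcal/mol of electronic energy to distort partner B and the electronic interaction energy of -17.7 kcal/mol between them add up to the barrier of 4.3 kcal/mol in electronic energy above the separated molecules at B3LYP-D3(BJ)/def2-SVP in the gas phase.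

Where does the step end? The closed ring comes with a -32.9 kcal/mol reaction energy between the separate, relaxed molecules of the two sides, in electronic energy at ωB97M-V/def2-TZVP//B3LYP-D3(BJ)/def2-SVP in the gas phase.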